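Which way round does the alkyne add to this diazo molecule, and how high is the barrier for each orientation?

Let us begin with what the drawing tells us. In `CC(=O)[CH:5]=[N+:2]=[N-:3]` the carbon C5 carries a hydrogen and an acetyl group, and N2 stands between C5 and the end nitrogen N3. In `C[C:7]#[C:8]C1CCC1` the triple bond joins C7, which bears a methyl group, to C8, which bears a cyclobutyl ring.

The alkyne can approach in two orientations. Path 2 joins C5 to C8 and N3 to C7: `CC(=O)[CH:5]=[N+:2]=[N-:3].C[C:7]#[C:8]C1CCC1>>CC(=O)[C@@H:5]1[N:2]=[N:3][C:7](C)=[C:8]1C1CCC1`. Path 1 joins C5 to C7 and N3 to C8: `CC(=O)[CH:5]=[N+:2]=[N-:3].C[C:7]#[C:8]C1CCC1>>CC(=O)[C@H:5]1[N:2]=[N:3][C:8](C2CCC2)=[C:7]1C`. Two bonds form on each path, and the ring that closes has five atoms: C5, N2, N3, C7 and C8. On both paths C5-N2 drops to a single bond, and C7-C8 drops from a triple to a double bond. Look closely at the two products. After path 2 the cyclobutyl-bearing C8 is bonded to C5, and the methyl-bearing C7 is bonded to N3. After path 1 those two carbons have changed places.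

What could one anticipate from the structures alone? The forecaster reasoned that C5 would be the more occupied end of the dipole. Bringing C8 up to C5 on path 2 should press the cyclobutyl ring against the acetyl-bearing carbon. Path 1 should put the small methyl-bearing C7 beside C5 and send the cyclobutyl end toward N3. The forecaster thought that the cyclobutyl group would donate somewhat better and would place slightly more electron density on C7. The forecaster expected that path 1 would have the lower barrier.

Energies are given in electronic energy at ωB97M-V/def2-TZVP//B3LYP-D3(BJ)/def2-SVP in the gas phase and a barrier is counted from the separated molecules, unless something else is named. On the two barriers: the blind forecast that path 1 would have the lower barrier does not hold: the barrier in electronic energy above the separated molecules at ωB97M-V/def2-TZVP//B3LYP-D3(BJ)/def2-SVP in the gas phase on path 2, 18.9 kcal/mol, and that on path 1, 19.7 kcal/mol, are about the same.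

Now let us look at the two saddle points themselves. On each path the reacting atoms form a ring of five atoms, and the acetyl group is s-trans. To follow the bonds we need a measure: by bond order is meant the Wiberg bond order in the IAO basis, at B3LYP-D3(BJ)/def2-SVP. The saddle point of path 2 shows lengths of 2.28 Å for C5-C8 and 2.20 Å for N3-C7 at the transition state of path 2. There, C5-C8 has covered 29% of the way to its product bond order, and N3-C7 has covered 28% of the way to its product bond order. The saddle point of path 1 shows lengths of 2.27 Å for C5-C7 and 2.21 Å for N3-C8 at the transition state of path 1. Here, C5-C7 has covered 29% of the way to its product bond order, and N3-C8 has covered 27% of the way to its product bond order. As for the position along the path, the transition state is early in both paths.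

Now put the two paths side by side: the barrier in electronic energy above the separated molecules at ωB97M-V/def2-TZVP//B3LYP-D3(BJ)/def2-SVP in the gas phase of path 1 and that of path 2 lie 0.8 kcal/mol apart, which counts as about the same. Path 2 and path 1 lie too close to name a winner.

Turning to the products, the reaction energy in electronic energy between the separate, relaxed molecules of the two sides at ωB97M-V/def2-TZVP//B3LYP-D3(BJ)/def2-SVP in the gas phase on path 2, -49.4 kcal/mol, and that on path 1, -49.4 kcal/mol, are about the same.

One more pair of barriers is worth reading. Path 2 has a 14.6 kcal/mol barrier in electronic energy above the separated molecules at B3LYP-D3(BJ)/def2-SVP in the gas phase on path 2. Path 1 has a 15.6 kcal/mol barrier in electronic energy above the separated molecules at B3LYP-D3(BJ)/def2-SVP in the gas phase on path 1.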